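How high is the barrier of this step, when one saddle point can be quoted as several numbers?

Good question, and the patient answer starts from the drawing. Look at the groups around the reacting atoms in `C[C:1]([CH:4]=[CH2:5])=[CH2:8].CO/[CH:2]=[CH:3]/C=O>>CO[C@@H:2]1[CH2:8][C:1](C)=[CH:4][CH2:5][C@H:3]1C=O`: C2 carries a methoxy group, C3 carries a formyl group, and C1, next to the methylene end C8, carries a methyl group. The other methylene end, C5, is joined to C4, which bears only hydrogen. C5-C3 and C8-C2 form. C1-C8, C5-C4 and C3-C2 drop to single bonds, and C4-C1 rises to a double bond.

As drawn, from left to right, this step is a Diels-Alder reaction.

The saddle point in question is endo, with the formyl group s-cis to the C3-C2 double bond, and its reacting atoms form a ring of six.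

Before any calculation, what would one expect from these structures? The forecaster reasoned that the methoxy group should partly cancel the activation given by the formyl group. It expected a less reactive alkene than one carrying the formyl group alone, with a somewhat higher barrier. The forecaster assumed a concerted, somewhat asynchronous transition state. The forecaster expected the change of two pi bonds into two sigma bonds to be strongly exothermic. It reasoned that lost conjugation in the alkene and the methoxy group's stabilising of the starting alkene should offset part of that.

A barrier only means something once you say what kind of energy it is and where it is counted from, so let us fix that now. From here on, unless the sentence names something else, read every energy as electronic energy at ωB97M-V/def2-TZVP on geometries from B3LYP-D3(BJ)/def2-SVP in the gas phase and every barrier as measured from the separated molecules.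

Starting from the electronic energy, the calculation gives a 23.6 kcal/mol barrier in electronic energy above the separated molecules at ωB97M-V/def2-TZVP//B3LYP-D3(BJ)/def2-SVP in the gas phase. As to the height of that climb, the blind forecast of 19.0 kcal/mol for the barrier in electronic energy above the separated molecules at ωB97M-V/def2-TZVP//B3LYP-D3(BJ)/def2-SVP in the gas phase came out 4.6 kcal/mol too low.

Now we walk through the kinds of energy, each one a different number for the same saddle point. The next kind brings a 24.7 kcal/mol barrier in electronic energy with zero-point energy above the separated molecules at ωB97M-V/def2-TZVP//B3LYP-D3(BJ)/def2-SVP in the gas phase. Enthalpy comes with a 24.1 kcal/mol barrier in enthalpy above the separated molecules at ωB97M-V/def2-TZVP//B3LYP-D3(BJ)/def2-SVP in the gas phase. The harmonic free energy stands at a 37.5 kcal/mol barrier in free energy (harmonic, 1 atm) above the separated molecules at ωB97M-V/def2-TZVP//B3LYP-D3(BJ)/def2-SVP in the gas phase. Treating the low modes after Grimme yields a 38.2 kcal/mol barrier in free energy (low modes after Grimme, 1 atm) above the separated molecules at ωB97M-V/def2-TZVP//B3LYP-D3(BJ)/def2-SVP in the gas phase.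

One more choice remains. The standard state of a free energy for dissolved molecules is the reference concentration at which each species is counted. On that footing, the harmonic treatment arrives at a 35.6 kcal/mol barrier in free energy (harmonic, 1 M) above the separated molecules at ωB97M-V/def2-TZVP//B3LYP-D3(BJ)/def2-SVP in the gas phase. The low modes after Grimme give a 36.3 kcal/mol barrier in free energy (low modes after Grimme, 1 M) above the separated molecules at ωB97M-V/def2-TZVP//B3LYP-D3(BJ)/def2-SVP in the gas phase.

Now look at where the step leads. The step has a reaction energy of -38.4 kcal/mol in electronic energy between the separate, relaxed molecules of the two sides at ωB97M-V/def2-TZVP//B3LYP-D3(BJ)/def2-SVP in the gas phase. The blind forecast of -36.0 kcal/mol for the reaction energy in electronic energy between the separate, relaxed molecules of the two sides at ωB97M-V/def2-TZVP//B3LYP-D3(BJ)/def2-SVP in the gas phase came out 2.4 kcal/mol too high. The path shows a reaction energy of -30.4 kcal/mol in electronic energy between the minima at the two ends of the path at ωB97M-V/def2-TZVP//B3LYP-D3(BJ)/def2-SVP in the gas phase. The same path carries a reaction energy of -26.6 kcal/mol in electronic energy between the minima at the two ends of the path at B3LYP-D3(BJ)/def2-SVP in the gas phase.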